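What happens, bond by bond, when this fluorinated pyrone meets an alkyne that carries an aldehyde group?

Let's start from the drawing and take it slowly: `O=c1o[cH:5][cH:3][cH:2][c:4]1F.C[C:1]#[C:6]C=O>>C[C:1]1=[C:6](C=O)[C@:4]2(F)C(=O)O[C@H:5]1[CH:3]=[CH:2]2`. In the pyrone ring, C4 carries the fluorine and stands next to the ring carbonyl carbon. C5 carries a hydrogen and is bonded to the ring oxygen. C2 and C3 lie between these two ends, each with its own hydrogen. On the alkyne, C1 bears the methyl group and C6 bears the aldehyde group. Two bonds form, C4-C6 and C5-C1. In the product, the carbonyl carbon and the ring oxygen bridge C4 and C5, and C2-C3 is drawn as a double bond, while C2-C4 and C3-C5 have become single bonds and the C1-C6 triple bond has become a double bond.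

The step drawn here, read from left to right, is a Diels-Alder reaction of a 2-pyrone with an alkyne.

What could one foresee from these structures alone? The forecaster reasoned that the aldehyde group would polarise the triple bond and leave C1 as the electrophilic end. It mistakenly expected the ring oxygen to push lone-pair density toward C5 and make that carbon the most nucleophilic end of the diene; that lone pair in fact enriches C3 and the far end, C4. In the forecaster's picture, the fluorine and the ring carbonyl should draw density away from C4. The forecaster concluded that C5-C1 should change before C4-C6. The forecaster judged that both bonds would still belong to one stage with no intermediate. The forecaster expected the pyrone to surrender stabilisation on the way and the alkyne to bend its two linear carbons. The aldehyde group and the ring oxygen should help against that cost. It pictured a central transition state. It guessed a figure for the barrier as well.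

Now to the calculation: what follows is electronic energy at B3LYP-D3(BJ)/def2-SVP in the gas phase wherever nothing else is named, with each barrier counted from the complex of the two partners. Charges are IAO charges and bond orders are Wiberg bond orders in the IAO basis. On the shape of the path, the blind forecast that the path would run in one stage holds: the path runs in one stage.

Look at the atom pairs C4-C6 and C5-C1. 4% into the stretch of the path in which the bonds change, the electronic energy at B3LYP-D3(BJ)/def2-SVP in the gas phase stands at 13.8 kcal/mol above the complex of the two partners; C4-C6 is 2.66 Å long (bond order 0.05), C5-C1 is 2.56 Å long (0.07).

Where does the transition state lie on that stretch? The transition state comes at 36% of the stretch of the path in which the bonds change. The blind forecast that the transition state would be central does not hold: judged by how far the bond changes have come at the transition state, 33% on average (under 40% early, over 60% late), the transition state is early; the per cent of the stretch says where it lies on the way, which is another measure.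

How high is it? The climb comes out as a barrier in electronic energy above the complex of the two partners at ωB97M-V/def2-TZVP//B3LYP-D3(BJ)/def2-SVP in the gas phase that comes to 25.9 kcal/mol. Beside it stands a barrier in electronic energy above the complex of the two partners at B3LYP-D3(BJ)/def2-SVP in the gas phase that comes to 23.8 kcal/mol. The blind forecast of 24.0 kcal/mol for the barrier in electronic energy above the complex of the two partners at B3LYP-D3(BJ)/def2-SVP in the gas phase came out 0.2 kcal/mol too high, which counts as a hit.

Do C5-C1 and C4-C6 change together or one after the other? The blind forecast that C5-C1 would change before C4-C6 along the path has the numbers leaning in its favour: they put C5-C1 ahead, though not by enough on every measure for a firm call.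

Keep your eyes on C4-C6 and C5-C1. 74% into the stretch of the path in which the bonds change, the electronic energy at B3LYP-D3(BJ)/def2-SVP in the gas phase stands at 2.5 kcal/mol above the complex of the two partners; C4-C6 is 1.97 Å long (bond order 0.66), C5-C1 is 1.58 Å long (0.90). At 74% of that stretch the path is not yet at its end: the energy there lies 34.9 kcal/mol above the minimum at the product end of the path. The calculation finds a -32.4 kcal/mol reaction energy in electronic energy between the minima at the two ends of the path at B3LYP-D3(BJ)/def2-SVP in the gas phase.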